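In `Fc1[c:7]c(OC[CH:8]=[CH2:1])c(F)cc1C1=CC[C@@]2([C@@H](O)CC[C@@H]2C1)C>>C[C@@]12[C@H](CC[C@@H]1CC(=CC2)c1cc(c2OC[CH:8][CH2:1][c:7]2c1F)F)O`, the reacting ring carbon C7 carries the unpaired electron and no hydrogen. One neighbour of C7 in the ring bears the allyl oxygen, and the other bears a fluorine. The second reacting centre, C1, is the terminal methylene of the allyl group. Next to it, C8 is a vinyl carbon with one hydrogen, joined to the oxygen-bearing methylene.

Which bonds change between the two drawn sides? C1-C7 forms, and C1-C8 becomes single. No bond is drawn as breaking. In the product the unpaired electron stands on C8, inside the new ring. The change drawn is an attack of an aryl radical on an allyl group that closes a six-membered ring.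

How long is the carbon-carbon double bond of the allyl group in the reactant? The computed structure shows a C1-C8 length of 1.32 Å at the path's reactant end.

How close do C1 and C7 come at the transition state, and how long is the allyl double bond there? The computation shows C1-C7 of length 2.34 Å in the transition state and C1-C8 at 1.34 Å at the saddle point.

And what do these two bonds look like once the ring is closed? They come out as C1-C7 at 1.51 Å at the product end of the path and C1-C8 at 1.48 Å at the product end of the path.

How high is the barrier to this closure? A neural network potential named OrbMol v2 provided structures and energies. Throughout, the measure is gas-phase electronic energy, from the path's first minimum. The climb comes out as a 5.2 kcal/mol barrier. The path started from a single starting conformer.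

Where does the step finish in energy? The closure comes with a reaction energy of -41.9 kcal/mol, from start to end of the path. The potential was trained to match ωB97M-V in def2-TZVPD.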